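`O=[C:1]=[CH:6]Br.COCC[CH:4]=[O:3]`

I look at the atoms that will react. C4 is the aldehyde carbon and O3 is its oxygen. In every member C4 carries one hydrogen and one methylene. The ketene partner stays the same throughout: `O=[C:1]=[CH:6]Br`. Its central carbon is C1, and its terminal carbon C6 carries the bromine and one hydrogen. For the methoxymethyl member the whole change is written `O=[C:1]=[CH:6]Br.COCC[CH:4]=[O:3]>>COCC[C@@H:4]1[C@@H:6](Br)[C:1](=O)[O:3]1`.

What must happen? C6-C4 forms. C1-O3 forms. C6-C1 drops to a single bond, and C4-O3 drops to a single bond. Each drawn product has a ring of four atoms: three carbons and one oxygen. The bromine stays on C6, and the chain stays on C4.

Now for what differs. Only the group on that methylene changes, so I sort the five by what stands there. In the tert-butoxy member an ether oxygen sits on the methylene. In the fluoro member a fluorine sits there. Those two carry a heteroatom directly on the carbon next to C4. In the methoxymethyl member the methylene carries a second methylene, and the ether oxygen sits on that one. In the difluoromethyl member the methylene carries a carbon with two fluorines. Those two hold their heteroatoms at one remove. In the cyclopentyl member the methylene carries a ring of five carbons, with no heteroatom at all.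

The forecaster reasoned that the lone pair of O3 would add to C1 and set the barrier. It reasoned that the barrier should depend on how electron-rich O3 stays. The alkyl chain of the cyclopentyl member should leave O3 the most nucleophilic, and its barrier should be the lowest. The methoxymethyl member should sit just above it, since the intervening methylene should weaken the pull of the ether oxygen. The tert-butoxy member should come next, since its ether oxygen should act more strongly on the carbonyl. The two fluorinated members were expected to be the hardest. The forecaster argued that the single fluorine next to C4 would deplete O3 most strongly. It thought that the extra bond would outweigh the number of fluorines in the difluoromethyl member. The forecaster expected that the barriers would rise from cyclopentyl through methoxymethyl, tert-butoxy and difluoromethyl to fluoro.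

Time for numbers. Energies are given in electronic energy at ωB97M-V/def2-TZVP//B3LYP-D3(BJ)/def2-SVP in the gas phase, unless something else is named, and a barrier is counted from the complex of the two partners. The blind forecast that the barriers would rise in the order the cyclopentyl member, the methoxymethyl member, the tert-butoxy member, the difluoromethyl member and the fluoro member does not hold: in rising order of the barrier in electronic energy above the complex of the two partners at ωB97M-V/def2-TZVP//B3LYP-D3(BJ)/def2-SVP in the gas phase: the difluoromethyl member, 22.5 kcal/mol, and the methoxymethyl member, 22.5 kcal/mol, and the cyclopentyl member, 22.6 kcal/mol, about the same; the fluoro member, 24.3 kcal/mol, and the tert-butoxy member, 24.4 kcal/mol, about the same. Across the five I note a range of 1.9 kcal/mol between the lowest and the highest value of the barrier in electronic energy above the complex of the two partners at ωB97M-V/def2-TZVP//B3LYP-D3(BJ)/def2-SVP in the gas phase in the series.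

Now the reaction energies. Closing the ring comes to a reaction energy of -34.9 kcal/mol in electronic energy between the minima at the two ends of the path at ωB97M-V/def2-TZVP//B3LYP-D3(BJ)/def2-SVP in the gas phase for the difluoromethyl member. Beside it I set a reaction energy of -32.3 kcal/mol in electronic energy between the minima at the two ends of the path at ωB97M-V/def2-TZVP//B3LYP-D3(BJ)/def2-SVP in the gas phase for the methoxymethyl member. I add a reaction energy of -32.2 kcal/mol in electronic energy between the minima at the two ends of the path at ωB97M-V/def2-TZVP//B3LYP-D3(BJ)/def2-SVP in the gas phase for the fluoro member. Then comes a reaction energy of -31.7 kcal/mol in electronic energy between the minima at the two ends of the path at ωB97M-V/def2-TZVP//B3LYP-D3(BJ)/def2-SVP in the gas phase for the tert-butoxy member. And there is a reaction energy of -31.2 kcal/mol in electronic energy between the minima at the two ends of the path at ωB97M-V/def2-TZVP//B3LYP-D3(BJ)/def2-SVP in the gas phase for the cyclopentyl member.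

I turn to the geometry of the saddle point. In rising order of the length of C1-O3 at the transition state: the tert-butoxy member, 1.64 Å; the cyclopentyl member, 1.71 Å, and the difluoromethyl member, 1.72 Å, and the methoxymethyl member, 1.74 Å, about the same; the fluoro member, 1.78 Å. Does the C1-O3 distance at the transition state go along with the barrier?
Among the five members, in three of the six pairs that differ in both, the lower barrier in electronic energy above the complex of the two partners at ωB97M-V/def2-TZVP//B3LYP-D3(BJ)/def2-SVP in the gas phase goes with the shorter C1-O3 distance at the transition state, in the other three with the longer: the two do not go one way together.

Now C6-C4. The optimised structures have C6-C4 measuring 2.33 Å at the transition state of the fluoro member, C6-C4 measuring 2.34 Å at the transition state of the methoxymethyl member and C6-C4 measuring 2.39 Å at the transition state of the cyclopentyl member. For the remaining two I find C6-C4 measuring 2.38 Å at the transition state of the difluoromethyl member and C6-C4 measuring 2.42 Å at the transition state of the tert-butoxy member. Does the C6-C4 distance at the transition state go along with the barrier?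
Among the five members, in two of the four pairs that differ in both, the lower barrier in electronic energy above the complex of the two partners at ωB97M-V/def2-TZVP//B3LYP-D3(BJ)/def2-SVP in the gas phase goes with the shorter C6-C4 distance at the transition state, in the other two with the longer: the two do not go one way together; in two further pairs the barrier differs though that distance does not.

Next come the bond orders. By bond order is meant the Wiberg bond order in the IAO basis, at B3LYP-D3(BJ)/def2-SVP. I go member by member. C6-C4 stands at 29% of its change in bond order at the transition state of the methoxymethyl member, and C1-O3 stands at 45% of its change in bond order. I write down the ring-bearing chain: C6-C4 stands at 27% of its change in bond order at the transition state of the cyclopentyl member, and C1-O3 stands at 46% of its change in bond order. C6-C4 stands at 28% of its change in bond order at the transition state of the difluoromethyl member, and C1-O3 stands at 46% of its change in bond order. C6-C4 stands at 29% of its change in bond order at the transition state of the fluoro member, and C1-O3 stands at 40% of its change in bond order. C6-C4 stands at 29% of its change in bond order at the transition state of the tert-butoxy member, and C1-O3 stands at 53% of its change in bond order.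

I place each saddle point on its path. The transition state of the methoxymethyl member is early, the transition state of the difluoromethyl member is early, and the transition state of the fluoro member is early. The transition state of the cyclopentyl member is early, and the transition state of the tert-butoxy member is central.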